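`C[N:2]1[C:5](=[O:7])[C:4](=O)[CH:6]=[C:3]1C(F)F`

The bonds to account for are N2-C5 and C5-C4, which break, and N2-C3, C5-O7, C4-C6 and C6-C3, which change order, in the reaction `C[N:2]1[C:5](=[O:7])[C:4](=O)[CH:6]=[C:3]1C(F)F>>C/[N:2]=[C:3](\C(F)F)[CH:6]=[C:4]=O.[C-:5]#[O+:7]`. As drawn, from left to right, this step is a loss of carbon monoxide from a pyrrole-2,3-dione to an imidoylketene.

The reactant, `C[N:2]1[C:5](=[O:7])[C:4](=O)[CH:6]=[C:3]1C(F)F`, is a five-membered ring made up of N2, C5, C4, C6 and C3. N2 is the ring nitrogen and carries a methyl group. C5 stands between N2 and C4 and is a carbonyl carbon, with O7 as its oxygen. C4 is another carbonyl carbon, directly bonded to C5; its oxygen has no label and stays on C4 in the product. The two carbonyl groups are therefore neighbours in the ring. C6 bears one hydrogen and is joined by a double bond to C3. C3 is bonded to N2, which completes the ring, and carries the difluoromethyl group. Two ring bonds break at C5, and no bond forms between atoms that were unconnected in the reactant.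

C5 leaves the ring with O7 as a separate molecule, `[C-:5]#[O+:7]`, in which C5-O7 is drawn as a triple bond. The remaining atoms make up an open chain, `C/[N:2]=[C:3](/[CH:6]=[C:4]=O)C(F)F`, running N2, C3, C6, C4. In it, N2-C3 rises to a double bond, which gives an imine nitrogen bearing the methyl group. C6-C3 drops to a single bond, and C4-C6 rises to a double bond, so that C4 is doubly bonded to both C6 and its oxygen, the ketene unit of the product.

Gas phase, electronic energies, barriers from the reactant at its lowest located minimum; the geometries come from B3LYP-D3(BJ)/def2-SVP. This step's barrier reads 44.2 kcal/mol at B3LYP/def2-SVP and 44.3 kcal/mol at B3LYP-D3(BJ)/def2-SVP, a move by +0.1 kcal/mol. Eight of ten of the 176 steps of its class computed alike show a move between -0.9 kcal/mol and -0.1 kcal/mol, with a median of -0.5 kcal/mol: this step lies over the upper end of that span. A next step of this class computed alike: its barrier at B3LYP/def2-SVP plus the class's median, give or take 0.4 kcal/mol, is what to expect at B3LYP-D3(BJ)/def2-SVP: it held in eight of ten or more of these steps. This step's own sum, 43.7 kcal/mol, misses its barrier at B3LYP-D3(BJ)/def2-SVP by 0.6 kcal/mol: more than the allowance; with nothing added the two barriers lie 0.1 kcal/mol apart; this step is itself among the 176 steps counted.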